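We begin with what the forecaster could see: the two structures, the bonds that change, the level, the medium and the question asked. It could see no number from the calculation. So let us put the step on the board as it saw it: `COC(=O)[C:4]1=[CH:3][CH:2]=[CH:7]C1.CCC[CH:1]=[O:6]>>CCC[C@H:1]1[C@:4]2(C(=O)OC)C[C@@H:7]([CH:2]=[CH:3]2)[O:6]1`.

The step drawn here, read from left to right, is a hetero-Diels-Alder reaction of a diene with a heterodienophile.

Partner A is `COC(=O)[C:4]1=[CH:3][CH:2]=[CH:7]C1`, which bears C2, C3, C4 and C7, and partner B is `CCC[CH:1]=[O:6]`, which bears C1 and O6.

Let us read the drawing slowly. Partner A is a five-membered ring, with the ester group on C4 and a methylene carbon joining C4 to C7. Partner B carries its propyl chain on C1. Two bonds form, C4-C1 and C7-O6. C1-O6 drops to a single bond, as do C4-C3 and C2-C7, and C3-C2 rises to a double bond.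

Now we follow the forecaster toward a barrier. The forecaster reasoned that a carbonyl would be a poor partner for a simple diene. It argued that the overlap between the diene's filled orbital and the carbonyl's empty orbital would be weak, and that the oxygen end would be hard to bring into bonding distance. The forecaster expected the ester group on C4 to pull electron density from the diene end that must attack the carbonyl carbon. It expected the quaternary centre forming at C4 to push the barrier up as well. The forecaster judged that no stabilising interaction would lower the barrier much.

Then come the lengths. The forecaster reasoned that C4-C1 would carry most of the electronic interaction. It thought the centre at C4 would slow that bond's approach. C7-O6 was thought to be the softer and later bond. The forecaster pictured both bonds partly formed and neither close to its final length, and it concluded that the saddle point would sit at the middle of the path.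

Now we turn to the calculation. What follows is electronic energy at ωB97M-V/def2-TZVP on geometries from B3LYP-D3(BJ)/def2-SVP in the gas phase, with each barrier counted from the separated molecules, wherever nothing else is named. The saddle point has a single imaginary frequency of 538i cm-1. We write up a barrier of 18.1 kcal/mol in electronic energy above the separated molecules at B3LYP-D3(BJ)/def2-SVP in the gas phase. The figure we carry forward is a barrier of 20.4 kcal/mol in electronic energy above the separated molecules at ωB97M-V/def2-TZVP//B3LYP-D3(BJ)/def2-SVP in the gas phase. The blind forecast of 27.0 kcal/mol for the barrier in electronic energy above the separated molecules at ωB97M-V/def2-TZVP//B3LYP-D3(BJ)/def2-SVP in the gas phase lies 6.6 kcal/mol over the calculated value.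

What goes into that climb? On the left of the board we note 25.2 kcal/mol of electronic energy to distort partner A into its transition-state shape at B3LYP-D3(BJ)/def2-SVP in the gas phase. Beside it goes 15.6 kcal/mol of electronic energy to distort partner B into its transition-state shape at B3LYP-D3(BJ)/def2-SVP in the gas phase. The two partners then meet with an electronic interaction energy of -22.6 kcal/mol between the two distorted partners at the transition state at B3LYP-D3(BJ)/def2-SVP in the gas phase. For the whole step we have a reaction energy that comes to -8.5 kcal/mol in electronic energy between the separate, relaxed molecules of the two sides at ωB97M-V/def2-TZVP//B3LYP-D3(BJ)/def2-SVP in the gas phase.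

Back at the saddle point, the optimised structure has C4-C1 at 2.05 Å at the transition state. The forecast of 2.15 Å for C4-C1 is 0.10 Å longer than the calculated value and counts as a hit. For the carbon-oxygen bond, the same structure has C7-O6 at 1.92 Å. The forecast of 2.25 Å for C7-O6 is 0.33 Å longer than the calculated value. Down the path we reach C4-C1 at 1.58 Å at the product end of the path and C7-O6 at 1.46 Å.

How far have the bonds come? The charges are IAO charges and the bond orders are of Wiberg's kind, in the IAO basis, at B3LYP-D3(BJ)/def2-SVP. At the saddle point we read a C4-C1 bond order of 0.46 at the transition state and a C7-O6 bond order of 0.43. C4-C1 stands at 50% of its change in bond order, and C7-O6 stands at 47% of its change in bond order. On where the saddle point sits along the path, the blind forecast that the transition state would be central holds: the saddle point is central.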